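The isobutyl member: `CC(C)C/[CH:5]=[CH:9]/[CH2:4][SiH:7](C)C>>CC(C)C[C@H:5]([CH:9]=[CH2:4])[SiH:7](C)C`. The methoxy member: `CO/[CH:5]=[CH:9]/[CH2:4][SiH:7](C)C>>CO[C@@H:5]([CH:9]=[CH2:4])[SiH:7](C)C`. The two reactions drawn here belong to one class: read from left to right, each is a 1,3-silyl shift of an allylsilane.

One change separates the two drawings: the group on C5, isobutyl in the isobutyl member and methoxy in the methoxy member. The rest of each reactant is the same chain of three carbons, C5, C9 and C4, with a double bond between C5 and C9 and a single bond between C9 and C4. C4 is a methylene carbon and carries the silicon Si7, which bears two methyl groups and one hydrogen. In both reactions Si7-C5 forms and Si7-C4 breaks: the silicon passes from one end of the three-carbon unit to the other. C4-C9 rises to a double bond and C9-C5 drops to a single bond. The changed group stands directly on C5, an atom that gains a bond, tied there through a carbon in the isobutyl member and through an oxygen in the methoxy member. In each product C5 is a saturated stereocentre bearing one hydrogen, the changed group, Si7 and C9. C9 and C4 make up a terminal vinyl group, and the silicon keeps its methyl groups and its hydrogen.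

Two barriers that lie 1.0 kcal/mol or less apart count as too close to call; every barrier below is computed at B3LYP-D3(BJ)/def2-SVP in the gas phase; each structure is optimised at B3LYP-D3(BJ)/def2-SVP, and the harmonic frequencies are computed on it at the same level; for either member a barrier is the height above the reactant at its lowest located minimum; zero-point-corrected means that the zero-point energy of the harmonic vibrations is added to the electronic energy. In electronic energy the barrier is 51.3 kcal/mol for the isobutyl member and 57.5 kcal/mol for the methoxy member: the isobutyl member has the lower barrier, by 6.2 kcal/mol. The barriers in the zero-point-corrected energy are 50.2 kcal/mol for the isobutyl member and 56.0 kcal/mol for the methoxy member; the gap is 5.8 kcal/mol, and the lower barrier is the isobutyl member's. The isobutyl member's barrier moves by -1.1 kcal/mol from electronic energy to the zero-point-corrected energy, the methoxy member's by -1.5 kcal/mol; the gap between the two, counted as the methoxy member's barrier less the isobutyl member's, changes from +6.2 kcal/mol to +5.8 kcal/mol, by 0.4 kcal/mol. Among 245 counted pairs that 186 reactions of the class form, a barrier's move has a median size of 1.0 kcal/mol, a gap's move one of 0.1 kcal/mol, and eight of ten gaps move by no more than 0.2 kcal/mol; the order that is called in electronic energy, in 158 pairs, stands in the zero-point-corrected energy in 152, is turned round in none and is too close to call in 6; this pair is among those counted. With a further pair of the class in view, what the gap is in electronic energy serves as the estimate in the zero-point-corrected energy, and eight of ten stay within 0.2 kcal/mol of that; the barriers themselves move at least twice as far: 1.0 kcal/mol in the median against 0.1 kcal/mol; none of these numbers says how accurate the harmonic treatment is. This pair's gap moves by 0.4 kcal/mol, beyond the allowance of 0.2 kcal/mol; and the order stands: the lower barrier is the isobutyl member's in electronic energy and in the zero-point-corrected energy.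

How often such an estimate holds was counted on some computed cases of the class; for further cases it may hold less often.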